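The groups on and next to the reacting atoms can be read straight from the drawing of the step, `O=c1o[cH:2][cH:3][cH:7][cH:9]1.C/[CH:5]=[CH:1]\CO>>C[C@@H:5]1[C@H:2]2OC(=O)[C@H:9]([CH:7]=[CH:3]2)[C@@H:1]1CO`. As drawn, from left to right, this step is a Diels-Alder reaction of a 2-pyrone with an alkene. The pyrone `O=c1o[cH:2][cH:3][cH:7][cH:9]1` is a six-membered ring of five carbons and one oxygen, with a carbonyl group on the carbon between the ring oxygen and C9. C2 stands next to the ring oxygen and C9 next to the carbonyl carbon, and each of the two carries one hydrogen. The alkene `C/[CH:5]=[CH:1]\CO` has a methyl group on C5 and a hydroxymethyl group on C1, drawn cis across the C1-C5 double bond. The product `C[C@@H:5]1[C@H:2]2OC(=O)[C@H:9]([CH:7]=[CH:3]2)[C@@H:1]1CO` is a bicyclic lactone with C2 and C9 as its bridgeheads. It has two new bonds, C9-C1 and C2-C5, and no bond between two atoms is gone. C1-C5, C3-C2 and C9-C7 each drop to a single bond, while C7-C3 rises to a double bond. Three bridges join C2 and C9: the lactone oxygen with the carbonyl carbon, C3 with C7, and C5 with C1. C1, C2, C5 and C9 are stereocentres in the product as drawn. The comparison is of electronic energies in the gas phase; the geometries come from B3LYP-D3(BJ)/def2-SVP and stay the same at both levels; each reaction energy is taken between the separate, relaxed molecules of the two sides. The reaction energy of this step is -28.2 kcal/mol at M06-2X/def2-TZVP, -31.7 kcal/mol at ωB97M-V/def2-TZVP: a shift of -3.5 kcal/mol. For this class (317 counted steps), the median shift is -4.1 kcal/mol, with eight of ten between -4.7 kcal/mol and -3.5 kcal/mol; this step, one of those counted, lies at the upper end of that span. Given a further step of the class, the class's rule gives that step's reaction energy at ωB97M-V/def2-TZVP as the one at M06-2X/def2-TZVP less 4.1 kcal/mol, usually to within 0.6 kcal/mol (how far that span reaches from its median); such a margin covers the move from one level to the other and says nothing of the error left at the second. For this step the rule yields -28.2 kcal/mol less 4.1 kcal/mol, that is -32.3 kcal/mol; at ωB97M-V/def2-TZVP the calculation gives -31.7 kcal/mol; the difference, 0.6 kcal/mol, is inside the margin.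

How often such an estimate holds was counted on some computed cases of the class; for further cases it may hold less often.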